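Both molecules, `CC[SiH2:3][O:8]/[CH:9]=[CH:4]\[C:1](C)=[O:6]` and `C[C:1](=[O:6])/[CH:4]=[CH:9]\[O:8][SiH2:3]c1c(F)c(F)c(F)c(F)c1F`, share one chain as drawn: silicon Si3 is bound to O8, O8 to C9, and C9 is double-bonded to C4, which is joined to the carbonyl carbon C1 bearing a methyl group and O6. Si3 also carries two hydrogens and one varied group, ethyl in one member and pentafluorophenyl in the other. The step forms O6-Si3 and breaks O8-Si3. Across the chain, C9-O8 and C1-C4 each rise to a double bond, while O6-C1 and C4-C9 each drop to a single bond. The varied group therefore stands on the reacting silicon itself, the atom shared by the forming and the breaking bond.

The forecaster pictured a transition state with Si3 bound to both oxygens at once. It reasoned that such a silicon would have to hold a fifth bonding partner in an electron-rich coordination shell. The forecaster argued that five fluorine atoms would draw density through the ring and make Si3 electron-poor, and that an ethyl group would be mildly electron-releasing. It expected O6 to bond to the electron-poor silicon at less cost, and it expected the pentafluorophenyl member to have the lower barrier. The forecaster judged that the electronic contrast between an alkyl and a perfluorinated aryl group would fix the size of the gap.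

Unless something else is named, an energy here is an electronic energy at ωB97M-V/def2-TZVP on geometries from B3LYP-D3(BJ)/def2-SVP in the gas phase, and a barrier is counted from the minimum at the reactant end of the path. The blind forecast that the pentafluorophenyl member would have the lower barrier holds: the barrier in electronic energy above the minimum at the reactant end of the path at ωB97M-V/def2-TZVP//B3LYP-D3(BJ)/def2-SVP in the gas phase for the pentafluorophenyl member, 3.9 kcal/mol, is lower than that for the ethyl member, 5.9 kcal/mol. As to the size of the difference, the blind forecast of 4.0 kcal/mol for the gap by which the pentafluorophenyl member would lie below the other, both barriers taken in electronic energy above the minimum at the reactant end of the path at ωB97M-V/def2-TZVP//B3LYP-D3(BJ)/def2-SVP in the gas phase, came out 2.0 kcal/mol too large, which counts as a hit. In the calculation, the barrier in electronic energy above the minimum at the reactant end of the path at ωB97M-V/def2-TZVP//B3LYP-D3(BJ)/def2-SVP in the gas phase of the ethyl member lies 2.0 kcal/mol above that of the pentafluorophenyl member.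

What does the group on Si3 do at the transition state itself? Attention goes to O6-Si3, the bond forming to the silicon that carries the varied group. Here O6-Si3 at the transition state of the ethyl member, 1.92 Å, is longer than that bond at the transition state of the pentafluorophenyl member, 1.88 Å. The breaking bond O8-Si3 can then be set beside it within each member. For the ethyl member, O6-Si3 at the transition state of the ethyl member, 1.92 Å, and O8-Si3, 1.92 Å, are about the same. For the pentafluorophenyl member, O6-Si3 at the transition state of the pentafluorophenyl member, 1.88 Å, and O8-Si3, 1.89 Å, are about the same.

Distances are one measure of these two bonds, and their bond orders are another. By bond order is meant the Wiberg bond order in the IAO basis, at B3LYP-D3(BJ)/def2-SVP. Across the pair, the two members are about the same in the O8-Si3 distance, the mean share of their change in bond order that the two forming and breaking bonds have made and the synchronicity, all at the transition state, and the transition state is central in both members.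

The step ends at the products `CC[SiH2]O/C(C)=C\C=O` and `C/C(=C/C=O)O[SiH2]c1c(F)c(F)c(F)c(F)c1F`, and there the reaction energy in electronic energy between the minima at the two ends of the path at ωB97M-V/def2-TZVP//B3LYP-D3(BJ)/def2-SVP in the gas phase for the pentafluorophenyl member, 1.0 kcal/mol, and that for the ethyl member, 0.9 kcal/mol, are about the same.

The barriers can also be read from the functional and basis used for the geometries. The geometry optimisation itself yields a barrier for the ethyl member of 5.9 kcal/mol in electronic energy above the minimum at the reactant end of the path at B3LYP-D3(BJ)/def2-SVP in the gas phase. Its counterpart is a barrier for the pentafluorophenyl member of 4.2 kcal/mol in electronic energy above the minimum at the reactant end of the path at B3LYP-D3(BJ)/def2-SVP in the gas phase.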